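Exam question: for the step `Cl[C:6]1=[CH:8]CC[CH:9]=[CH:4]1.COC(=O)[C:5]#[C:3]C(F)(F)F>>COC(=O)[C:5]1=[C:3](C(F)(F)F)[C@H:9]2CC[C@@H:8]1[C:6](Cl)=[CH:4]2`, how high is the barrier at each of three levels of theory, and how far apart do those levels put it?

The reacting atoms at the saddle point form a ring of six atoms: C8, C5, C3, C9, C4 and C6. In the chlorinated ring, chlorine stands on C6, C6 is double-bonded to C8, C4 is double-bonded to C9, and the single bond C6-C4 lies between the two double bonds. Two methylene groups link C8 and C9. In the other molecule, an alkyne, C5 carries the ester group and C3 the trifluoromethyl group. Two bonds form, C8-C5 and C9-C3. C6-C4 rises to a double bond, while C8-C6 and C4-C9 drop to single bonds. C5-C3, a triple bond as drawn, ends as a double bond. The saddle point and the minima on both sides were optimised at B3LYP-D3(BJ)/def2-SVP, and each of the other levels is a single point on those structures.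

As drawn, from left to right, this step is a Diels-Alder reaction with an alkyne as the dienophile. Turning an acyl group about its bond to the alkyne carbon can give more than one saddle point, and only one of them is given here, so its barrier is not shown to be the lowest; in a check of twelve reactions of ester and ketone alkynes (b3lyp-d3bj with def2-svp, three starts each, one group turned) two or three were found, the next about as high as the lowest on ten.

Two questions stay open. How high does the saddle point stand at the level of the optimisation? And what do the other two levels give for these structures? Unless the sentence names something else, read every energy as electronic energy at B3LYP-D3(BJ)/def2-SVP in the gas phase and every barrier as measured from the separated molecules.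

The step has a barrier of 5.2 kcal/mol in electronic energy above the separated molecules at B3LYP-D3(BJ)/def2-SVP in the gas phase. A single point on these structures brings a barrier of 9.0 kcal/mol in electronic energy above the separated molecules at M06-2X/6-31G(d)//B3LYP-D3(BJ)/def2-SVP in the gas phase. The remaining single point brings a barrier of 10.6 kcal/mol in electronic energy above the separated molecules at ωB97X-D/def2-SVP//B3LYP-D3(BJ)/def2-SVP in the gas phase.

Now the product side. The step as drawn has a reaction energy of -63.6 kcal/mol in electronic energy between the separate, relaxed molecules of the two sides at B3LYP-D3(BJ)/def2-SVP in the gas phase. The single point in the same order brings a reaction energy of -66.3 kcal/mol in electronic energy between the separate, relaxed molecules of the two sides at M06-2X/6-31G(d)//B3LYP-D3(BJ)/def2-SVP in the gas phase. The remaining one brings a reaction energy of -69.0 kcal/mol in electronic energy between the separate, relaxed molecules of the two sides at ωB97X-D/def2-SVP//B3LYP-D3(BJ)/def2-SVP in the gas phase.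

How far does each single-point barrier stand from the barrier of the optimisation level? Taking the levels in the order used above, set against B3LYP-D3(BJ)/def2-SVP, M06-2X/6-31G(d)//B3LYP-D3(BJ)/def2-SVP raises the barrier, counted from the separated molecules, by 3.8 kcal/mol; both barriers are in electronic energy in the gas phase. For the remaining level, set against B3LYP-D3(BJ)/def2-SVP, ωB97X-D/def2-SVP//B3LYP-D3(BJ)/def2-SVP raises the barrier, counted from the separated molecules, by 5.4 kcal/mol; both barriers are in electronic energy in the gas phase.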